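You asked what goes on at this cobalt, and the answer begins with the groups that sit next to the metal. Here is the step: `[CoH:5]<-1(<-[C-]#[O+])(<-[P:4](c2ccccc2)(c2ccccc2)c2ccccc2)(<-[C-:6]#[O+])<-[CH:3](CN(c2c(OCC)c(=O)n(C)nc2)CC=C)=[CH2:2]1>>[Co:5](<-[C-]#[O+])(<-[P:4](c1ccccc1)(c1ccccc1)c1ccccc1)([C@@H:3](CN(c1cnn(C)c(c1OCC)=O)CC=C)[CH3:2])<-[C-:6]#[O+]`. The ligands of Co5 at the start include triphenylphosphine and two carbon monoxide ligands. P4 is the phosphorus of the triphenylphosphine, and C6 is the carbon of one carbon monoxide ligand. Beside them sit the hydride H5 and the alkene C3-C2, held side-on. C3 carries a chain that ends in an amine nitrogen bearing an allyl group and a pyridazinone ring. That ring has a methyl group on nitrogen and an ethoxy group beside its carbonyl. The chain keeps all its bonds through the step, and the atoms to watch are H5, C2 and C3. What happens here is an insertion of an alkene into a cobalt-hydrogen bond that gives the branched alkyl. C2-H5 forms while Co5-H5 and Co5-C2 turn into an agostic contact. In the final drawing, C2 is a methyl group and C3 is a stereocentre bonded to Co5 and carrying the chain.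

Structures and energies were produced by a neural network potential named OrbMol v2; OrbMol v2 approximates ωB97M-V/def2-TZVPD, and a small network taught at this level on like steps corrected geometries and energies alike.

The drawing leaves some questions open. Is the alkene already in line for the hydrogen to cross? At the start the alkene is already lined up with the bond from Co5 to H5. Which ligand holds the place opposite H5, and does it keep that place? At the start P4 stands opposite H5 on Co5, and at the end it still stands opposite H5. Does the new methyl group keep any hold on the metal? At the end H5 and C2 are held by Co5 in an agostic contact, which the drawing does not show.

Now take the shape at the three points, watching H5 first. At the start Co5-H5 is 1.47 Å, at the transition state 1.49 Å, at the end 1.63 Å. At the saddle point C2-H5 is 1.65 Å, at the end 1.22 Å. At the start Co5-C2 is 2.19 Å, at the saddle point 2.12 Å, at the end 2.14 Å. The angle Co5-H5-C2 is 85° in the transition structure. Next come the bond of the former alkene and the contact that C3 keeps with the metal. At the transition state C3-C2 reads 1.40 Å; it is 1.36 Å at the start and 1.47 Å at the end. At the transition state Co5-C3 is 2.09 Å, at the end 1.97 Å. The ligands take part as well. Co5-C6 passes from 1.76 Å through 1.79 Å in the transition structure to 1.83 Å. At the saddle point Co5-P4 stands at 2.19 Å; it is 2.21 Å at the start and 2.16 Å at the end.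

The energies come last. Values are gas-phase electronic energy, measured from the starting form. The forward step takes a climb of 2.1 kcal/mol to the saddle point. The path was traced from a single starting conformer. That leaves 4.2 kcal/mol for the reverse step. Counted from the start, the final form is 2.1 kcal/mol lower. In one direction, forward or back, the barrier lies near the method's error. Zero-point energy is left out of the electronic energies, while a hydrogen moves in this step.

A few questions remain for you to keep in mind. Which spin state was taken for the metal? The complex was computed as a singlet at all three points. How many arrangements of the ligands entered the calculation? One arrangement of the ligands was computed. And did the allyl group get a look as well? No other reactive group of the molecule was tried. The drawing fixed which carbon ends on cobalt, and the calculation did not choose it.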